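`O=[C:5]1[CH2:1][C@:9](c2cccc(F)c2)(C(F)(F)F)[O:8]1`

A: Start at the reacting atoms. C9 carries a fluorinated aryl ring, a trifluoromethyl group and the ring oxygen O8. C1 is a methylene group, joined to C9 and to the carbonyl carbon C5. C5 bears the exocyclic oxygen and closes the ring through O8.

B: How big is that ring?

A: The lactone as drawn has a four-membered ring.

B: And where does it go?

A: As drawn: `O=[C:5]1[CH2:1][C@:9](c2cccc(F)c2)(C(F)(F)F)[O:8]1>>O=[C:5]=[CH2:1].Fc1cccc([C:9](C(F)(F)F)=[O:8])c1`.

B: Which bonds are involved?

A: C1-C9 breaks and O8-C5 breaks. C1-C5 rises to a double bond, and C9-O8 rises to a double bond. Ketene takes C1 and C5, and the ketone takes C9 and O8. On the ketone side, C9 keeps the aryl ring and the trifluoromethyl group, and on the ketene side, C5 keeps the exocyclic oxygen. As drawn, from left to right, this step is a [2+2] cycloreversion of a beta-lactone to a ketene and a carbonyl compound.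

B: Reading only the structures, what would one look for?

A: The forecaster reasoned that lengthening C1-C9 would place partial positive character on C9. It reasoned that the aryl ring and the oxygen lone pairs could delocalize that character. C1 should spread its electron density over the carbonyl at C5, in an enolate-like way.

B: And the carbon-oxygen bond?

A: The forecaster judged O8-C5 to be an ester-type bond strengthened by conjugation with the exocyclic carbonyl. It expected that bond to give way only once C1-C9 was largely gone and C5 was ready to become the central carbon of ketene. The forecaster concluded that C1-C9 would break first, and that O8-C5 would go in a second, later phase. The path should then run in two stages.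

B: Where should the transition state lie on such a path?

A: The forecaster reasoned that ketene would be a poor thermodynamic sink, and that the trifluoromethyl group would destabilize the new ketone carbonyl. It concluded that the transition state should lie late.

B: And the barrier?

A: The forecaster assumed that the concerted cleavage of the ester carbon-oxygen bond would govern its height.

B: Now the calculation. On what terms do its numbers stand?

A: The level is B3LYP-D3(BJ)/def2-SVP in the gas phase and the energies are given in electronic energy, unless something else is named; a barrier is counted from the minimum at the reactant end of the path. Bond orders are Wiberg bond orders in the IAO basis and charges are IAO charges.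

B: Begin on the climb. What do the two ring bonds look like there?

A: In the ring, 24% into the stretch of the path in which the bonds change, the electronic energy at B3LYP-D3(BJ)/def2-SVP in the gas phase stands at 29.7 kcal/mol above the minimum at the reactant end of the path; C1-C9 is 1.81 Å long (bond order 0.83), O8-C5 is 1.50 Å long (0.84).

B: Where along that stretch does the top of the path come?

A: The transition state comes at 60% of the stretch of the path in which the bonds change.

B: How high is it?

A: The calculation gives a 53.0 kcal/mol barrier in electronic energy above the minimum at the reactant end of the path at B3LYP-D3(BJ)/def2-SVP in the gas phase. Beside it stands a 58.2 kcal/mol barrier in electronic energy above the minimum at the reactant end of the path at ωB97M-V/def2-TZVP//B3LYP-D3(BJ)/def2-SVP in the gas phase. Regarding the height, the blind forecast of 44.0 kcal/mol for the barrier in electronic energy above the minimum at the reactant end of the path at B3LYP-D3(BJ)/def2-SVP in the gas phase came out 9.0 kcal/mol too low.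

B: And the place of the saddle point on the path?

A: The blind forecast that the transition state would be late holds: judged by how far the bond changes have come, the transition state is late.

B: At that point, how do the two ring bonds compare?

A: At the transition state, C1-C9 and O8-C5 are about equally far along. C1-C9 reaches half of its change at 53% of the stretch of the path in which the bonds change, and O8-C5 reaches half of its change at 53% of that stretch.

B: One stage or two?

A: The blind forecast that the path would run in two stages does not hold: the path runs in one stage.

B: Which of the two ring bonds goes first, then?

A: On the sequence, the forecast that C1-C9 would change before O8-C5 along the path stays open: the calculation does not settle it.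

B: What remains of the ring bonds beyond the top?

A: Next on the path, 74% into the stretch of the path in which the bonds change, the electronic energy at B3LYP-D3(BJ)/def2-SVP in the gas phase stands at 49.5 kcal/mol above the minimum at the reactant end of the path; C1-C9 is 2.31 Å long (bond order 0.19), O8-C5 is 2.02 Å long (0.19). The point at 74% of that stretch is not the path's end: its energy stands 24.2 kcal/mol above the minimum at the product end of the path. The whole step carries a reaction energy of 25.3 kcal/mol in electronic energy between the minima at the two ends of the path at B3LYP-D3(BJ)/def2-SVP in the gas phase.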